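I take the drawing first: `N(c1nc2c(s1)cc(OC)cc2)C(c1ccc(cc1)C(=O)NC[C:7]#[CH:9])=O.c1(ccc(cc1)C[N:5]=[N+:3]=[N-:2])F>>N(C(c1ccc(cc1)C(=O)NC[c:7]1[n:2][n:3][n:5](Cc2ccc(F)cc2)[cH:9]1)=O)c1sc2c(ccc(c2)OC)n1`.

The forecaster reasoned that the remote benzothiazole, the amide groups and the fluorophenyl ring should hardly affect the reacting atoms. The forecaster was shown the drawings, the changing bonds, the method and the questions, and no number.

Read left to right, the step is a cycloaddition of an azide to a terminal alkyne that gives the 1,4-triazole.

I read the atoms off the drawing before anything else. The substrate holds the alkyne, C7 and C9. C9 bears the terminal hydrogen. C7 bears a methylene group tied to an amide nitrogen. The fluorobenzyl azide holds the chain N5, N3, N2, and N5 sits on the benzylic methylene. Two bonds form: C9-N5 and C7-N2. The product carries a new five-membered ring. I commit to that reading and go back to the forecaster.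

The forecaster reasoned that the methylene spacers would insulate both the alkyne and the azide. It reasoned that the step should behave like a simple alkyl azide adding to an alkyl-substituted terminal alkyne. The forecaster judged that neither partner was activated. The forecaster argued that the alkyne had no directly attached acceptor. The forecaster expected a real cost for bending the azide and the alkyne. The interaction energy at the saddle point should be modest, it reasoned. The forecaster reasoned that the large reactants could gain contacts through their amide groups. It reasoned that some of that gain would be lost at the compact transition state, and that this would push the barrier up.

The forecaster expected an early and somewhat asynchronous transition state. The forecaster reasoned that C9 was unhindered and that N5 carried substantial high-lying orbital density. The forecaster concluded that C9-N5 should be the more advanced bond. The substituent on C7 should leave C7-N2 the less advanced one.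

Now I turn to the calculation, and I take the energy first.

OrbMol v2 (a neural network potential) provided energies and structures. The potential imitates ωB97M-V with def2-TZVPD. Geometries and energies both carry a correction from a small network taught on related steps at the potential's target DFT level.

For everything that follows, gas-phase electronic energy is meant, counted from the partners' complex.

This step costs a 25.3 kcal/mol barrier. The start is one located arrangement of the partners, in one conformer, which need not be the lowest.

The blind guess of 23.0 kcal/mol for the barrier proved 2.3 kcal/mol too low.

The overall balance of the step is a reaction energy of -67.4 kcal/mol, between the two end minima.

I commit to those two energies and move on to the bonds.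

Wiberg bond orders and charges stem from GFN2-xTB.

The two new bonds show C9-N5 with a bond order of 0.27 at the saddle and C7-N2 with a bond order of 0.27.

The alkyne and azide bonds show C9-C7 with a bond order of 2.58, N5-N3 with a bond order of 1.47 and N3-N2 with a bond order of 2.07.

Next I want the distances, and I look at the product side for scale.

The triazole ring has C9-N5 measuring 1.35 Å at the end of the path and C7-N2 measuring 1.36 Å in the path's last minimum.

Now the saddle point itself, one bond at a time.

The optimised structure has C9-N5 at 2.12 Å at the transition state.

The forecast of 2.10 Å for C9-N5 lay 0.02 Å too short.

The other new bond shows C7-N2 of length 2.16 Å at the transition state.

The guess of 2.20 Å for C7-N2 proved 0.04 Å too long.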